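`C[C-:4]1O[C:3](N)=[N+:9](C)[C@@H:2]1O`

Which bonds have to be made and broken between the labelled atoms C2, C3, C4 and N9 in `C[C-:4]1O[C:3](N)=[N+:9](C)[C@@H:2]1O>>C/[C:4](O/[C:3](N)=[N:9]/C)=[CH:2]\O`?

A carbon-nitrogen bond breaks and a carbon-carbon single bond becomes a double bond: this step and the other members of its class, steps that start from one molecule, taken from a public data set and computed anew, share this pattern of bonds. The sorting looks at the changing bonds and at which of them share an atom, at nothing beyond in the molecule; the members hold up to 10 non-hydrogen atoms.

What is the reactant? It is drawn as a five-membered ring carrying two opposite formal charges. The ring runs from C4 through an oxygen to C3, on to N9, then to C2 and back to C4. C4 bears a methyl group and the formal negative charge. C3 bears an amino group and is double-bonded to N9, which bears a methyl group and the formal positive charge. C2 is a stereocentre with one hydrogen and a hydroxyl group.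

Which bonds change as drawn? C2-N9 breaks, and C4-C2 rises to a double bond. No connection forms between atoms that were apart.

What remains of the ring? Breaking C2-N9 opens it, and the product is an open chain with no formal charge. N9 now bears C3 and its methyl group alone. C2 has ceased to be a stereocentre: it bears its hydrogen and hydroxyl group on the new double bond to C4, and C4 keeps the methyl group at the other end.

The geometries come from B3LYP-D3(BJ)/def2-SVP; the barriers, electronic energies in the gas phase, count from the minimum at the reactant end of the path.

The barrier of this step: 5.9 kcal/mol at B3LYP-D3(BJ)/def2-SVP; 6.3 kcal/mol at ωB97M-V/def2-TZVP; the move, +0.4 kcal/mol. Of its class 87 steps are computed alike: for them that move has a median of +2.2 kcal/mol, and eight of ten lie between +0.6 kcal/mol and +4.3 kcal/mol: this step lies under the lower end of that span. The rule to carry over to a next step of this class computed alike: barrier at B3LYP-D3(BJ)/def2-SVP plus the class's median gives the barrier at ωB97M-V/def2-TZVP, within 2.1 kcal/mol for eight of ten or more of the steps counted. This step's own two misses: 0.4 kcal/mol with nothing added, 1.8 kcal/mol with the median added (8.1 kcal/mol against 6.3 kcal/mol); the second is within the allowance; for this one step adding the median widens the miss; the allowance is the greater distance from the median to an end of the span, so a step past the end nearer the median may still lie within it. This step is itself among the 87 steps counted.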